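Let us start at the board with the drawing: `C[C@H:9](C1CCC1)[OH:7].COC[CH:1]=[O:8]>>C[C:9](C1CCC1)=[O:7].COC[CH2:1][OH:8]`. C9 carries a methyl group, a cyclobutyl ring, the hydroxyl oxygen O7 with H7 on it, and H9. C1 carries the carbonyl oxygen O8 and a methoxymethyl group. We read the changes off the two sides: H9-C9 breaks and H9-C1 forms, while O7-H7 breaks and H7-O8 forms. C9-O7 rises to a double bond and C1-O8 drops to a single bond.

The step drawn here, read from left to right, is an uncatalysed transfer of two hydrogens from an alcohol to a carbonyl group.

What would we expect before any number reaches the board? The forecaster reasoned that no metal or acid was present to hold the two oxygens together. It reasoned that the transfer would have to build up charge separation on its own. The forecaster judged that such a transfer between neutral partners would be slow. It expected the methyl and cyclobutyl groups and the methoxymethyl group to help only slightly. For the two ends of the step, the forecaster reasoned that a ketone carbonyl would be stabilised by two alkyl substituents in place of one. It expected the change from a secondary to a primary alcohol to cost comparatively little. The methoxymethyl group should add to the driving force. The forecaster concluded that the step should release energy overall.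

Before we write heights down, we fix our terms: unless the sentence names something else, read every energy as electronic energy at ωB97M-V/def2-TZVP on geometries from B3LYP-D3(BJ)/def2-SVP in the gas phase and every barrier as measured from the separated molecules. The calculation finds a 21.9 kcal/mol barrier above the separated molecules, in electronic energy at ωB97M-V/def2-TZVP//B3LYP-D3(BJ)/def2-SVP in the gas phase. The blind forecast of 38.0 kcal/mol for the barrier in electronic energy above the separated molecules at ωB97M-V/def2-TZVP//B3LYP-D3(BJ)/def2-SVP in the gas phase came out 16.1 kcal/mol too high.

Now we ask where the count begins. The two partners also form a complex, and counting from there we arrive at a 29.8 kcal/mol barrier above the complex of the two partners, in electronic energy at ωB97M-V/def2-TZVP//B3LYP-D3(BJ)/def2-SVP in the gas phase. Our next question is how far apart the two zeros lie on the geometries' own level. Counted from the complex of the two partners the barrier in electronic energy at B3LYP-D3(BJ)/def2-SVP in the gas phase is 11.2 kcal/mol higher than counted from the separated molecules. The depth of the complex is no sharp number here: in a double-zeta basis close partners borrow each other's basis functions, and that lowers both the complex and the transition state by a few kcal/mol against the separated molecules.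

Now we turn to the method, on the same structures. The barrier in electronic energy above the separated molecules in the gas phase, always with the saddle point and the minima on both sides as optimised at B3LYP-D3(BJ)/def2-SVP, comes to 13.4 kcal/mol at B3LYP-D3(BJ)/def2-SVP, 19.6 kcal/mol at M06-2X/6-31G(d), 20.9 kcal/mol at M06-2X/def2-TZVP, 20.5 kcal/mol at ωB97X-D/6-311+G(d,p) and 21.9 kcal/mol at ωB97M-V/def2-TZVP. We can write each entry as a shift as well. With B3LYP-D3(BJ)/def2-SVP as the reference, M06-2X/6-31G(d)//B3LYP-D3(BJ)/def2-SVP gives a barrier, counted from the separated molecules, that is 6.2 kcal/mol higher, in electronic energy in the gas phase. Next on the board, with B3LYP-D3(BJ)/def2-SVP as the reference, M06-2X/def2-TZVP//B3LYP-D3(BJ)/def2-SVP gives a barrier, counted from the separated molecules, that is 7.5 kcal/mol higher, in electronic energy in the gas phase. And for the remaining entry, with B3LYP-D3(BJ)/def2-SVP as the reference, ωB97X-D/6-311+G(d,p)//B3LYP-D3(BJ)/def2-SVP gives a barrier, counted from the separated molecules, that is 7.1 kcal/mol higher, in electronic energy in the gas phase.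

Where does the step lead? The path closes with a reaction energy that comes to -5.9 kcal/mol between the minima at the two ends of the path, in electronic energy at ωB97M-V/def2-TZVP//B3LYP-D3(BJ)/def2-SVP in the gas phase. We also write down a reaction energy that comes to -5.4 kcal/mol between the minima at the two ends of the path, in electronic energy at B3LYP-D3(BJ)/def2-SVP in the gas phase. The board then takes a reaction energy that comes to -8.5 kcal/mol between the separate, relaxed molecules of the two sides, in electronic energy at ωB97M-V/def2-TZVP//B3LYP-D3(BJ)/def2-SVP in the gas phase. The blind forecast of -7.0 kcal/mol for the reaction energy in electronic energy between the separate, relaxed molecules of the two sides at ωB97M-V/def2-TZVP//B3LYP-D3(BJ)/def2-SVP in the gas phase came out 1.5 kcal/mol too high, which counts as a hit.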